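`FC(F)(F)C=[C:6]=[O:1].CO[C:9](C)=[C:5]=O`

The forecaster reasoned from the two substituents at the start. It mistakenly held that the methoxy group on C9 should make that carbon strongly nucleophilic (such a donor feeds the far carbon, and C9 owes its nucleophilicity to the ketene group itself), and it expected the trifluoromethyl group to make C6 a very good electrophile. The step drawn here, read from left to right, is a [2+2] cycloaddition of two ketenes to a 4-alkylidene beta-lactone (the diketene type). Partner A is `[O:1]=[C:6]=CC(F)(F)F`, which bears O1 and C6, and partner B is `CO[C:9](C)=[C:5]=O`, which bears C5 and C9.

Read off the drawn structures, two bonds must form, C9-C6 and C5-O1. No bond breaks; C9-C5 drops to a single bond, and C6-O1 drops to a single bond. The product as drawn holds a four-membered ring with an exocyclic double bond.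

What should happen at the saddle point, given only this? The forecaster reasoned that C9 would attack C6 and that ring closure by O1 onto C5 would lag far behind in the same step. It expected C9-C6 to be partly formed at the transition state and C5-O1 to be essentially not yet engaged. The forecaster argued that so well matched a pair should make charge separation cheap, and that this should keep the barrier down. The forecaster concluded that a structure with one bond partly made and the other still long would resemble the reactants more than the lactone, and that it would be an early transition state.

Each of these needs a number. How long is C9-C6 at the saddle point? The optimised structure shows C9-C6 measuring 1.69 Å at the transition state. The forecast of 2.10 Å for C9-C6 is 0.41 Å longer than the calculated value. And how long is C5-O1 in that same structure? The calculation has C5-O1 measuring 2.61 Å. The forecast of 2.60 Å for C5-O1 is 0.01 Å shorter than the calculated value and counts as a hit. A distance needs a scale, and the closed ring supplies one, with C9-C6 measuring 1.53 Å at the product end of the path and C5-O1 measuring 1.41 Å.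

A scale still leaves the bonding itself to be asked about, and the charges are IAO charges and the bond orders are of Wiberg's kind, in the IAO basis, at B3LYP-D3(BJ)/def2-SVP. The calculation assigns a bond order of 0.66 for C9-C6 at the transition state and a bond order of 0.10 for C5-O1. What remains of the two drawn double bonds? The same structure carries a bond order of 1.09 for C9-C5 and a bond order of 1.56 for C6-O1. How far is that along the way to the product? C9-C6 has made 71% of its change in bond order, and C5-O1 has made 10% of its change in bond order. On average the two forming bonds stand at 40% of their change in bond order, and the calculation has a synchronicity of 0.26 at the transition state. And what kind of transition state is this? The blind forecast that the transition state would be early does not hold: this is a central transition state.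

How much charge has crossed between the partners at this point? Partner B has given up 0.52 e of charge at the transition state, and partner A has taken up 0.52 e of charge at the transition state. Where do the frontier orbitals lie? The calculation places the HOMO of partner B at -5.9 eV at B3LYP-D3(BJ)/def2-SVP and the LUMO of partner A at -2.0 eV at B3LYP-D3(BJ)/def2-SVP. The gap from the HOMO of partner A to the LUMO of partner B at B3LYP-D3(BJ)/def2-SVP, 6.3 eV, is larger than the gap from the HOMO of partner B to the LUMO of partner A at B3LYP-D3(BJ)/def2-SVP, 3.9 eV.

That leaves the energies, and unless something else is named, an energy here is an electronic energy at ωB97M-V/def2-TZVP on geometries from B3LYP-D3(BJ)/def2-SVP in the gas phase, and a barrier is counted from the separated molecules. What does the step release from end to end? From end to end the step comes to a -39.0 kcal/mol reaction energy in electronic energy between the separate, relaxed molecules of the two sides at ωB97M-V/def2-TZVP//B3LYP-D3(BJ)/def2-SVP in the gas phase. What does it cost to bring the partners into their transition-state shapes, and what do they get back? The 31.9 kcal/mol of electronic energy to distort partner A, the 17.2 kcal/mol of electronic energy to distort partner B and the electronic interaction energy of -38.2 kcal/mol between them add up to the barrier of 10.9 kcal/mol in electronic energy above the separated molecules at B3LYP-D3(BJ)/def2-SVP in the gas phase. So how high is the barrier in the end? The calculation gives a 13.3 kcal/mol barrier in electronic energy above the separated molecules at ωB97M-V/def2-TZVP//B3LYP-D3(BJ)/def2-SVP in the gas phase. The blind forecast of 13.0 kcal/mol for the barrier in electronic energy above the separated molecules at ωB97M-V/def2-TZVP//B3LYP-D3(BJ)/def2-SVP in the gas phase lies 0.3 kcal/mol under the calculated value and counts as a hit.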